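The bonds to make and break, as drawn in `C/[NH+:4]=[C-:5]/[CH2:6][C:2](=O)O>>C[NH:4][C:5]([C:2](=O)O)=[CH2:6]`, are C2-C5 (made) and C2-C6 (broken). This step is classed by the bonds that change in it: a carbon-carbon bond forms, a carbon-carbon bond breaks, a carbon-carbon single bond becomes a double bond and a carbon-nitrogen double bond becomes a single bond; the other members are steps that start from one molecule, taken from a public data set and computed anew, that share this pattern. Of a structure only the changing bonds, and which of them have an atom in common, decide on membership; 10 non-hydrogen atoms is the largest member's size. The reactant is a single open-chain molecule, neutral overall, with two opposite formal charges on neighbouring atoms. N4 bears a methyl group and one hydrogen and carries the formal positive charge. It is double-bonded to C5, which carries the formal negative charge, has no hydrogen and has just two neighbours, N4 and C6. C6 is a methylene carbon with two hydrogens, and it links C5 to C2. C2 is the carbon of a carboxylic acid group, bearing a carbonyl oxygen and a hydroxyl oxygen. In the step, C2 shifts with both its oxygens from C6 to the neighbouring C5. N4-C5 drops to a single bond, and C5-C6 rises to a double bond. At the saddle point, C2, C5 and C6 form a three-membered ring, and N4 lies outside it. The product has no formal charges: N4 is now a neutral amine nitrogen, C5 bears the carboxylic acid group, and C6 is a terminal methylene end of the new double bond. On geometries from B3LYP-D3(BJ)/def2-SVP throughout: electronic energies in the gas phase, with barriers from the minimum at the reactant end of the path. From M06-2X/def2-TZVP to ωB97M-V/def2-TZVP this step's barrier goes from 29.7 kcal/mol to 31.7 kcal/mol: by +2.0 kcal/mol. For that change the class's median is +2.1 kcal/mol over 137 steps computed alike; eight of ten lie between +1.2 kcal/mol and +2.8 kcal/mol; this step lies inside that span. The barrier at ωB97M-V/def2-TZVP of a next step computed alike is estimated by its barrier at M06-2X/def2-TZVP with the class's median added, give or take 0.9 kcal/mol: in the class itself that held for eight of ten or more of the steps. This step's own barriers, 29.7 kcal/mol at M06-2X/def2-TZVP and 31.7 kcal/mol at ωB97M-V/def2-TZVP, differ by 2.0 kcal/mol; the class's median added gives a sum of 31.8 kcal/mol, 0.1 kcal/mol away: within the allowance. This step is itself among the 137 steps counted.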